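`FC(F)(F)[C:5]#[CH:1].C1CO[BH:3]O1>>FC(F)(F)/[CH:5]=[CH:1]/[B:3]1OCCO1`

`CO[C:5]#[CH:1].C1CO[BH:3]O1>>CO/[CH:5]=[CH:1]/[B:3]1OCCO1`

One class holds both reactions shown: taken from left to right as drawn, either one is a hydroboration of an alkyne by a free monomeric borane, boron and hydrogen adding to one side over four centres.

The single change between the two reactions is the group on C5: a trifluoromethyl group in the trifluoromethyl member and a methoxy group, attached through its oxygen, in the methoxy member. On the left-hand side of each reaction stand two separate molecules: a terminal alkyne with its triple bond between C1 and C5, and a borane whose boron B3, part of a five-membered ring with two oxygens and two carbons, carries the hydrogen H3. On the right-hand side stands one molecule, an alkene that carries the boron ring on C1 and the former H3 on C5. In both reactions the right-hand side has two bonds that the left-hand side lacks: C1-B3 forms, and C5-H3 forms. B3-H3 breaks. C1-C5 is triple on the left-hand side and double on the right-hand side. The varied group stands on C5 on both sides, so it sits directly on an atom whose bonds change, and that atom is bonded to C1, the other carbon whose bonds change. On the right-hand side, C1 lies between C5 and B3.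

Neither the kind of energy nor the medium changes: each number is an electronic reaction energy in the gas phase; which member has the lower, that is the more negative, reaction energy is said only for differences above 1.0 kcal/mol; a reaction energy is, for both members, the difference between the separate, relaxed molecules of the two sides, left-hand side subtracted from right-hand side; structures are not part of the comparison: reactants and products are those optimised at B3LYP-D3(BJ)/def2-SVP for both levels.

At B3LYP/def2-SVP the reaction energy of the trifluoromethyl member is -57.2 kcal/mol and that of the methoxy member -63.1 kcal/mol: a difference of 5.9 kcal/mol, and the methoxy member lies lower.

For the reaction energy at B3LYP-D3(BJ)/def2-SVP the calculation returns -60.8 kcal/mol for the trifluoromethyl member and -66.9 kcal/mol for the methoxy member: a difference of 6.1 kcal/mol, and the methoxy member lies lower.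

The difference, the methoxy member's reaction energy less the trifluoromethyl member's, is what a formal exchange would cost or give: the methoxy member's reaction forwards together with the trifluoromethyl member's backwards.

The step from B3LYP/def2-SVP to B3LYP-D3(BJ)/def2-SVP changes the reaction energy of the trifluoromethyl member by -3.6 kcal/mol and that of the methoxy member by -3.8 kcal/mol; with its sign, the difference is -5.9 kcal/mol before and -6.1 kcal/mol after the change, 0.2 kcal/mol apart.

In this class, where 75 pairs of 50 reactions are counted, the median shift of a reaction energy is 5.4 kcal/mol in size, the median change of a difference 0.4 kcal/mol; eight in ten differences change by 1.4 kcal/mol or less; for the 52 pairs that can be ranked at B3LYP/def2-SVP, the ranking at B3LYP-D3(BJ)/def2-SVP is the same in 43, reversed in 2 and too close to call in 7; that count includes this pair.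

If a further pair from the class is to be judged, carry the difference at B3LYP/def2-SVP over unchanged; eight times out of ten the difference at B3LYP-D3(BJ)/def2-SVP lies within 1.4 kcal/mol of that; the lower member stays the lower in 43 of 52 pairs that can be ranked; the 0.4 kcal/mol of a difference compares with 5.4 kcal/mol for a reaction energy on its own: at least double; what is measured is the change of level, not the error of either level.

For this pair the rule is off by 0.2 kcal/mol, a miss within the 1.4 kcal/mol that covers eight pairs in ten; the methoxy member stays the lower member, at B3LYP/def2-SVP and at B3LYP-D3(BJ)/def2-SVP.

How often such an estimate holds was counted on some computed cases of the class; for further cases it may hold less often.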